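Which groups do you see on the reacting atoms? Read them off the drawing: `C[C:5]#[C:2]C.C1CC1O[BH:4]OC1CC1>>C/[C:5](=[CH:2]\C)[B:4](OC1CC1)OC1CC1`. As drawn, from left to right, this step is a hydroboration of an alkyne by a free monomeric borane, boron and hydrogen adding to one side over four centres. The left side holds two molecules. The alkyne is a chain of four carbons with its triple bond in the middle, between C5 and C2, and each of those two carbons carries one methyl group. You have the same group on both ends of the triple bond. And the borane? Its boron, B4, is bonded to three atoms: the hydrogen H4 and two oxygens. Each oxygen carries a cyclopropyl group, a ring of three carbons. Now, which bonds change? B4-H4 breaks, and C5-B4 and C2-H4 form as new bonds. What is new in the product? C5-C2 is drawn there as a double bond, C5 bears its methyl group and B4, and C2 bears its methyl group and the former H4. Both barriers are electronic energies in the gas phase, counted from the separated molecules, on geometries from B3LYP-D3(BJ)/def2-SVP. Between B3LYP/def2-SVP and B3LYP-D3(BJ)/def2-SVP this step's barrier moves by -8.5 kcal/mol: from 35.4 kcal/mol to 26.9 kcal/mol. Over 126 steps of the class, computed alike, that change has a median of -6.3 kcal/mol; its middle eight tenths run from -8.4 kcal/mol to -5.3 kcal/mol: this step lies under the lower end of that span. Take what B3LYP/def2-SVP gives for the barrier of a next step computed alike, add the class's median, and the result estimates the B3LYP-D3(BJ)/def2-SVP barrier within an allowance of 2.1 kcal/mol: the sum lay that near in eight of ten or more of the steps counted. Left as it stands, this step's 35.4 kcal/mol at B3LYP/def2-SVP lies 8.5 kcal/mol from its barrier at B3LYP-D3(BJ)/def2-SVP; counting the median in, the sum is 29.1 kcal/mol, the distance 2.2 kcal/mol: outside the allowance. This step is one of the 126 steps counted.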